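In `CC(C)[C:6]([C-:7](S(C)(=O)=O)[N+:8](C)=[CH2:9])=[O:5]>>CC(C)[C:6]1=[C:7](S(C)(=O)=O)[N:8](C)[CH2:9][O:5]1` one bond has to be made, C9-O5, and no atom loses a partner. As drawn, from left to right, this step is a ring closure of an acyl azomethine ylide to a 4-oxazoline. The reactant is an open chain with formal charges of opposite sign on two neighbouring atoms, negative on C7 and positive on N8. C7 bears a methylsulfonyl group and is joined to N8 and to the carbonyl carbon C6. N8 carries a methyl group and is doubly bonded to C9, a methylene end. C6 bears an isopropyl group and is doubly bonded to O5. The product has no formal charges and holds a five-membered ring with one oxygen and one nitrogen in it. On the product side C9-O5 is the new bond, and the methylene carbon C9 stands between N8 and O5. N8-C9 drops to a single bond, which leaves N8 with three single bonds. C6-O5 drops to a single bond as well, and O5 is now a ring oxygen bonded to C6 and C9. C7-C6 rises to a double bond, with O5 and the isopropyl group on C6, and N8 and the methylsulfonyl group on C7. All energies are electronic energies in the gas phase; by reaction energy is meant the difference between the reactant and the product, each at its lowest located minimum; the two levels differ in how the energy is computed, not in the structures: the geometries are those of B3LYP-D3(BJ)/def2-SVP. From M06-2X/def2-TZVP to ωB97M-V/def2-TZVP this step's reaction energy goes from -16.7 kcal/mol to -17.4 kcal/mol; the shift is -0.7 kcal/mol. In this class, with 55 steps counted, the median shift is -1.2 kcal/mol and eight of ten fall between -1.5 kcal/mol and -0.7 kcal/mol; this step is among those counted and lies at the upper end of that span. For a further step in this class, take 1.2 kcal/mol off its reaction energy at M06-2X/def2-TZVP to estimate the one at ωB97M-V/def2-TZVP, with a margin of 0.5 kcal/mol, as far as that span reaches from the median; such a margin covers the move from one level to the other and says nothing of the error left at the second. Worked on this step, -16.7 kcal/mol less 1.2 kcal/mol makes -17.9 kcal/mol, where ωB97M-V/def2-TZVP gives -17.4 kcal/mol, 0.5 kcal/mol away, inside the margin; without the median shift the two values lie 0.7 kcal/mol apart.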